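Start with the groups at the reacting atoms in the drawing: `COC[C:2]([C-:3](C(F)(F)F)[N+:5](C)=[CH2:7])=[O:1]>>COC[C:2]1=[C:3](C(F)(F)F)[N:5](C)[CH2:7][O:1]1`. As drawn, from left to right, this step is a ring closure of an acyl azomethine ylide to a 4-oxazoline. C3 carries the trifluoromethyl group and the formal negative charge, and it stands between C2 and N5. C2 is a carbonyl carbon, double-bonded to O1, and it bears a methoxymethyl group. N5 carries a methyl group and the formal positive charge, and it is double-bonded to C7, a methylene end with two hydrogens. The reactant is an open chain, neutral overall, with the five atoms O1, C2, C3, N5 and C7 in a row. The product is a neutral five-membered ring with one oxygen and one nitrogen in it. One new bond appears on the product side, C7-O1, and it closes the ring. No link between these atoms is gone outright. C2-O1 drops to a single bond, and N5-C7 drops to a single bond. C3-C2 rises to a double bond. O1, a carbonyl oxygen on the left, is a ring oxygen on the right, with single bonds to C2 and C7. N5, with three single bonds, has lost its formal charge, and C3 has lost its own.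

One set of geometries, optimised at B3LYP-D3(BJ)/def2-SVP, serves both levels; the energies are electronic, in the gas phase; each reaction energy is taken between the reactant and the product, each at its lowest located minimum. For this step the calculation gives a reaction energy of -14.5 kcal/mol at M06-2X/def2-TZVP and of -15.4 kcal/mol at ωB97M-V/def2-TZVP, a shift of -0.9 kcal/mol. For this class (55 counted steps), the median shift is -1.2 kcal/mol and eight of ten fall between -1.5 kcal/mol and -0.7 kcal/mol; this step is among those counted and lies inside that span. For a further step of this class, take 1.2 kcal/mol off the value at M06-2X/def2-TZVP, and the result estimates that step's reaction energy at ωB97M-V/def2-TZVP; 0.5 kcal/mol is the margin, as far as that span reaches from the median; that margin is on the change of level alone. This step by the rule: -14.5 kcal/mol less 1.2 kcal/mol comes to -15.7 kcal/mol; at ωB97M-V/def2-TZVP the calculation gives -15.4 kcal/mol, 0.3 kcal/mol away, inside the margin; the rule aside, 0.9 kcal/mol separates the value at M06-2X/def2-TZVP from the value at ωB97M-V/def2-TZVP.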